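`C[C:4](C)=[O+:7][O-:8].FC(F)CCCC[OH:2]`

Notes to self, structures first. C4 carries two methyl groups and is double-bonded to O7. O7 bears the positive formal charge and is bonded to O8, which bears the negative one. In the other partner, O2 carries H2 on one side and a straight chain of five carbons on the other, and the far carbon of that chain carries two fluorines. The step as drawn: `C[C:4](C)=[O+:7][O-:8].FC(F)CCCC[OH:2]>>C[C:4](C)([O:7][OH:8])[O:2]CCCCC(F)F`.

As drawn, from left to right, this step is an addition of the O-H bond of a single water or alcohol molecule across a carbonyl oxide, computed in the gas phase.

Now compare the two sides, atom by atom. C4-O2 forms, O8-H2 forms and O2-H2 breaks, and C4-O7 drops to a single bond. So two bonds form and one breaks among the atoms that swap partners. In the product C4 carries the two methyl groups, O2 and O7, and O7 is bonded to O8, which now carries the former H2. The formal charges are gone, the oxygen-oxygen bond is drawn single on both sides, and the fluorine end of the chain stays as it was.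

Conventions for everything below: unless the sentence names something else, read every energy as electronic energy at B3LYP-D3(BJ)/def2-SVP in the gas phase and every barrier as measured from the complex of the two partners. Also, by bond order is meant the Wiberg bond order in the IAO basis, by charge the IAO charge.

Where does the transition state lie? The transition state comes at 31% of the stretch of the path in which the bonds change. The atoms to watch are H2, O2, O8 and C4. 31% into the stretch of the path in which the bonds change, the electronic energy at B3LYP-D3(BJ)/def2-SVP in the gas phase stands at 10.4 kcal/mol above the complex of the two partners; C4-O2 is 2.01 Å long (bond order 0.33), O8-H2 is 1.38 Å long (0.32), O2-H2 is 1.10 Å long (0.56).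

How high is the barrier? Computed, the path has a barrier that comes to 10.4 kcal/mol above the complex of the two partners, in electronic energy at B3LYP-D3(BJ)/def2-SVP in the gas phase. Beside it stands a barrier that comes to 9.2 kcal/mol above the complex of the two partners, in electronic energy at ωB97M-V/def2-TZVP//B3LYP-D3(BJ)/def2-SVP in the gas phase.

How far have the three drawn bonds come at the transition state? Early or late is judged here by the bond orders: on average the three forming and breaking bonds have come 29% of their way at the transition state (early under 40%, late over 60%), which makes it early; the place on the way, in per cent of the stretch, is a second measure.

Do O8-H2 and O2-H2 change together or one after the other? Along the path O8-H2 and O2-H2 change together.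

And where along the stretch does each of the three drawn bonds stand at the middle of its change? O8-H2 reaches half of its change at 37% of the stretch of the path in which the bonds change, O2-H2 reaches half of its change at 38% of that stretch, and C4-O2 reaches half of its change at 39% of that stretch. The path runs in one stage.

Then the bonds to look at are O8-H2 and C4-O2. 76% into the stretch of the path in which the bonds change, the electronic energy at B3LYP-D3(BJ)/def2-SVP in the gas phase stands at 14.9 kcal/mol below the complex of the two partners; C4-O2 is 1.51 Å long (bond order 0.87), O8-H2 is 0.98 Å long (0.77), O2-H2 is 1.72 Å long (0.10).

The path goes on beyond the point at 76% of that stretch: the energy there is still 10.5 kcal/mol above the minimum at the product end of the path. The step has a reaction energy of -25.4 kcal/mol between the minima at the two ends of the path, in electronic energy at B3LYP-D3(BJ)/def2-SVP in the gas phase.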